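What caught the eye first, on seeing `Clc1ccc([N:1]=[N+:7]=[N-:3])cc1.O=[N+]([O-])[CH:6]=[CH2:2]>>O=[N+]([O-])[C@@H:6]1[N:1](c2ccc(Cl)cc2)[N:7]=[N:3][CH2:2]1`, was a nitro group on a carbon-carbon double bond. As drawn, from left to right, this step is a 1,3-dipolar cycloaddition of an azide to an alkene. Partner A is `[N-:3]=[N+:7]=[N:1]c1ccc(Cl)cc1`, which bears N1, N3 and N7, and partner B is `[CH2:2]=[CH:6][N+](=O)[O-]`, which bears C2 and C6. C6 bears the nitro group and C2 is the methylene end; N1 bears the chloroaryl ring and N3 is the terminal nitrogen. The bonds N1-C6 and N3-C2 form, and the product holds a five-membered ring of N1, N7, N3, C2 and C6.

The forecaster reasoned that the nitro group would polarize the double bond and make C2 the electrophilic site. It reasoned that C6 would carry the negative character. The forecaster mistook N3 for the nucleophilic end of the azide, which is in fact the substituted nitrogen N1, judging that the chloroaryl group on N1 should delocalize density away from that end. It expected the filled orbital of the azide to donate into the empty orbital of the alkene, with N3 reaching for C2. It expected a clearly uneven geometry, with N1-C6 appreciably longer than N3-C2. The forecaster reasoned that the nitro group would lower the empty orbital of the alkene and that the aryl group would make the azide more reactive. It expected some cost for distorting the linear azide and the planar nitroalkene. The forecaster inferred a number for the barrier from these effects. The forecaster concluded that the transition state should lie early on the path, since both forming bonds should still be long and both reactants should be only modestly bent.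

The calculation takes up these questions in turn. The path runs in one stage. On the side of C6, the computed product carries an N1-C6 distance of 1.43 Å at the product end of the path. The optimised saddle point has an N1-C6 distance of 2.13 Å at the transition state. The forecast of 2.45 Å for N1-C6 turned out 0.32 Å too long. At the other end of the ring, the product has an N3-C2 distance of 1.47 Å at the product end of the path. The saddle point shows an N3-C2 distance of 2.01 Å at the transition state. The forecast of 2.05 Å for N3-C2 turned out 0.04 Å too long, which counts as a hit.

How far have the bonds come at that point? By bond order is meant the Wiberg bond order in the IAO basis, by charge the IAO charge, at B3LYP-D3(BJ)/def2-SVP. The bond order of N1-C6 at the transition state, 0.32, is smaller than that of N3-C2, 0.44. Within the two partners, the saddle point has an N1-N7 bond order of 1.41 at the transition state, a C6-C2 bond order of 1.48 and an N3-N7 bond order of 2.07. On average the two forming bonds stand at 38% of their change in bond order, and the structure has a synchronicity of 0.84 at the transition state. The blind forecast that the transition state would be early holds: the transition state is early.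

The frontier orbitals come next. The calculation places the HOMO of partner A at -6.4 eV at B3LYP-D3(BJ)/def2-SVP and the LUMO of partner B at -2.7 eV at B3LYP-D3(BJ)/def2-SVP. The gap from the HOMO of partner A to the LUMO of partner B at B3LYP-D3(BJ)/def2-SVP, 3.7 eV, is smaller than the gap from the HOMO of partner B to the LUMO of partner A at B3LYP-D3(BJ)/def2-SVP, 6.9 eV.

That leaves the energies. Here the level is PBE0-D3(BJ)/def2-TZVP//B3LYP-D3(BJ)/def2-SVP in the gas phase, energies are told in electronic energy and a barrier is measured from the separated molecules, save where something else is named. Reaching the saddle point deforms each molecule, and the electronic distortion energy of partner A at B3LYP-D3(BJ)/def2-SVP in the gas phase, 22.9 kcal/mol, is larger than that of partner B, 7.9 kcal/mol. The counterweight is an electronic interaction energy of -20.2 kcal/mol between the two distorted partners at the transition state at B3LYP-D3(BJ)/def2-SVP in the gas phase. Over the full step the calculation arrives at a reaction energy that comes to -31.4 kcal/mol between the separate, relaxed molecules of the two sides, in electronic energy at PBE0-D3(BJ)/def2-TZVP//B3LYP-D3(BJ)/def2-SVP in the gas phase. The climb itself comes out first as a barrier of 10.7 kcal/mol above the separated molecules, in electronic energy at B3LYP-D3(BJ)/def2-SVP in the gas phase. The second figure for it is a barrier of 13.6 kcal/mol above the separated molecules, in electronic energy at PBE0-D3(BJ)/def2-TZVP//B3LYP-D3(BJ)/def2-SVP in the gas phase. The blind forecast of 13.5 kcal/mol for the barrier in electronic energy above the separated molecules at PBE0-D3(BJ)/def2-TZVP//B3LYP-D3(BJ)/def2-SVP in the gas phase turned out 0.1 kcal/mol too low, which counts as a hit.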